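In the reactant `CO[C@H:8]([CH:3]=[CH2:5])[CH2:7][C:2](Cl)=[CH2:6]` the methoxy group sits on C8, a carbon that also carries one hydrogen and is bonded to C3 and C7. C3 and C5 make a terminal double bond next to C8. C7 is a methylene carbon that links C8 to C2. C2 carries the chlorine and stands in a second terminal double bond, to C6. The six carbons C5, C3, C8, C7, C2 and C6 are a chain with a double bond at each end, with the methoxy group on one of its two middle carbons and the chlorine on the carbon next to the other.

The change as drawn is `CO[C@H:8]([CH:3]=[CH2:5])[CH2:7][C:2](Cl)=[CH2:6]>>CO/[CH:8]=[CH:3]\[CH2:5][CH2:6][C:2](Cl)=[CH2:7]`. C5-C6 forms and C8-C7 breaks. In the drawn product, C3-C8 and C7-C2 are double bonds, and C5-C3 and C2-C6 are single bonds. The methoxy group now stands on the double bond between C3 and C8, whose geometry can be E, as in `C=C(Cl)CC/C=C/OC`, or Z, as in `C=C(Cl)CC/C=C\OC`.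

All four paths make and break the same bonds, and the reacting atoms form a ring of six atoms at each transition state. The paths go by two names each: the shape of that ring and the alkene geometry in the product. At the saddle point of a chair path the six atoms lie roughly as in the chair form of cyclohexane, and on a boat path roughly as in its boat form. The four are the boat Z-alkene path, the boat E-alkene path, the chair E-alkene path and the chair Z-alkene path.

From the structures alone, shape was expected to separate the paths by a clear margin. The forecaster reasoned that the boat would suffer eclipsing of the two allyl halves and a flagpole contact, and that both chair paths would lie below both boat paths. The forecaster pictured the methoxy group on C8 as pseudo-equatorial on the way to the E alkene and pseudo-axial on the way to the Z alkene. It reasoned that the pseudo-axial group would press on the hydrogens of C5 and C6 (a mistake for C6, which lies across the ring; in the chair the group's diaxial partners are a hydrogen of C5 and the chlorine on C2), and that the Z-forming path would have the larger barrier in each shape. The forecaster expected that the barriers would rise from the chair E-alkene path through the chair Z-alkene path and the boat E-alkene path to the boat Z-alkene path.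

Energies are given in electronic energy at ωB97M-V/def2-TZVP//B3LYP-D3(BJ)/def2-SVP in the gas phase and a barrier is counted from the reactant at its lowest located minimum, unless something else is named. As to the sequence of the four paths, the blind forecast that the barriers would rise in the order the chair E-alkene path, the chair Z-alkene path, the boat E-alkene path and the boat Z-alkene path holds: in rising order of the barrier in electronic energy above the reactant at its lowest located minimum at ωB97M-V/def2-TZVP//B3LYP-D3(BJ)/def2-SVP in the gas phase: the chair E-alkene path, 37.0 kcal/mol; the chair Z-alkene path, 38.1 kcal/mol; the boat E-alkene path, 42.8 kcal/mol; the boat Z-alkene path, 44.0 kcal/mol.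

Take the alkene geometry within the chair shape. The barrier in electronic energy above the reactant at its lowest located minimum at ωB97M-V/def2-TZVP//B3LYP-D3(BJ)/def2-SVP in the gas phase of the chair Z-alkene path lies 1.1 kcal/mol above that of the chair E-alkene path. The chair E-alkene path is favoured over the chair Z-alkene path, of the paths computed. Now keep the E alkene and change the shape. Here the barrier in electronic energy above the reactant at its lowest located minimum at ωB97M-V/def2-TZVP//B3LYP-D3(BJ)/def2-SVP in the gas phase of the chair E-alkene path lies 5.8 kcal/mol below that of the boat E-alkene path. Across the series the calculation gives a range of 7.0 kcal/mol between the lowest and the highest value of the barrier in electronic energy above the reactant at its lowest located minimum at ωB97M-V/def2-TZVP//B3LYP-D3(BJ)/def2-SVP in the gas phase in the series.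

What do the transition states look like? Bond orders are Wiberg bond orders in the IAO basis and charges are IAO charges, at B3LYP-D3(BJ)/def2-SVP. The transition state is central in all four paths. The two changing bonds can be read path by path. In the chair pair, C8-C7 at the transition state of the chair E-alkene path, 2.05 Å, is shorter than C5-C6, 2.16 Å, and C5-C6 at the transition state of the chair Z-alkene path, 2.17 Å, is longer than C8-C7, 2.12 Å. In the boat pair, C5-C6 at the transition state of the boat E-alkene path, 2.29 Å, is longer than C8-C7, 2.19 Å, and C5-C6 at the transition state of the boat Z-alkene path, 2.28 Å, is longer than C8-C7, 2.23 Å. C8-C7 is further along than C5-C6 at the transition state of the boat Z-alkene path.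

Across the four paths, the forming bond gives this sequence: in rising order of the length of C5-C6 at the transition state: the chair E-alkene path, 2.16 Å, and the chair Z-alkene path, 2.17 Å, about the same; the boat Z-alkene path, 2.28 Å, and the boat E-alkene path, 2.29 Å, about the same. The breaking bond has its own: in rising order of the length of C8-C7 at the transition state: the chair E-alkene path, 2.05 Å; the chair Z-alkene path, 2.12 Å; the boat E-alkene path, 2.19 Å; the boat Z-alkene path, 2.23 Å.

Does the C8-C7 distance at the transition state go along with the barrier?

Among the four paths, the C8-C7 distance at the transition state grows with the barrier in electronic energy above the reactant at its lowest located minimum at ωB97M-V/def2-TZVP//B3LYP-D3(BJ)/def2-SVP in the gas phase.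

And the C5-C6 distance at the transition state?

Among the four paths, in every pair that differs in both, the lower barrier in electronic energy above the reactant at its lowest located minimum at ωB97M-V/def2-TZVP//B3LYP-D3(BJ)/def2-SVP in the gas phase goes with the shorter C5-C6 distance at the transition state; in two further pairs the barrier differs though that distance does not.

Now the reaction energies. In rising order of the reaction energy in electronic energy between the reactant and the product, each at its lowest located minimum at ωB97M-V/def2-TZVP//B3LYP-D3(BJ)/def2-SVP in the gas phase: the boat E-alkene path, -3.5 kcal/mol, and the chair E-alkene path, -3.5 kcal/mol, about the same; the chair Z-alkene path, -2.2 kcal/mol, and the boat Z-alkene path, -1.9 kcal/mol, about the same.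

Does the reaction energy go along with the barrier here?

Among the four paths, in three of the four pairs that differ in both, the lower barrier in electronic energy above the reactant at its lowest located minimum at ωB97M-V/def2-TZVP//B3LYP-D3(BJ)/def2-SVP in the gas phase goes with the lower reaction energy between the reactant and the product, each at its lowest located minimum, in the other one with the higher; in two further pairs the barrier differs though the reaction energy does not.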